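`C/[C:7](=[CH:4]/[C:9](C(F)(F)F)=[O:6])[O:3][C:8](=O)c1ccoc1`

The bond to be made is O6-C8 and the bond to be broken is O3-C8, and both end at one atom, C8, the carbonyl carbon of an acyl group that carries a furan ring. The reaction as drawn is `C/[C:7](=[CH:4]/[C:9](C(F)(F)F)=[O:6])[O:3][C:8](=O)c1ccoc1>>C[C:7](/[CH:4]=[C:9](/C(F)(F)F)[O:6][C:8](=O)c1ccoc1)=[O:3]`. The reactant, `C/[C:7](=[CH:4]/[C:9](=[O:6])C(F)(F)F)[O:3][C:8](=O)c1ccoc1`, has a chain of three carbons, C7, C4 and C9, at its centre. C7 carries a methyl group and O3 and is double-bonded to C4. C4 carries one hydrogen. C9 carries a trifluoromethyl group and is double-bonded to O6, which makes C9 a ketone carbon. O3 is the single-bonded oxygen of an ester, and the acyl part of that ester is built on C8. The furan ring has five atoms, one of them oxygen, and the carbonyl group is attached to a ring carbon separated from the ring oxygen by one carbon.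

As the acyl group passes from O3 to O6, the chain between these two oxygens is rewritten in the same step. C7-O3 rises to a double bond and C4-C7 drops to a single bond. C9-C4 rises to a double bond and O6-C9 drops to a single bond.

The product, `C[C:7](=[O:3])/[CH:4]=[C:9](\[O:6][C:8](=O)c1ccoc1)C(F)(F)F`, is an isomer of the reactant. Its ketone carbon is C7, with O3 as the carbonyl oxygen and the methyl group beside it. The hydrogen stays on C4, and the trifluoromethyl group stays on C9, which now also bears the ester oxygen O6. The furan ring and its carbonyl group travel unchanged. In the reactant the acylated oxygen stands on the carbon with the methyl group; in the product it stands on the carbon with the trifluoromethyl group.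

A card of this reaction's class is counted over 35 reactions that we have computed ourselves, each with a path that joins its two ends; each is, as drawn, a 1,5-shift of an acyl group between the two oxygens of an enol ester of a 1,3-dicarbonyl compound; all of them start from an enol formate, acetate or other ester formed at the acetyl group of a 1,3-diketone, or an enol acetate formed at the formyl group of a 3-oxoaldehyde, and have 14 to 23 non-hydrogen atoms in all; the card was counted without this reaction, of which the same holds. A barrier counts from the minimum at the reactant end of the path; all energies are electronic, at ωB97M-V/def2-TZVP//B3LYP-D3(BJ)/def2-SVP in the gas phase. Eight of ten barriers of the card lie between 12.4 kcal/mol and 16.6 kcal/mol; the median, 14.5 kcal/mol, is the estimate for this reaction. Tried on its own members, each left out in turn, the median of the others misses the calculated barrier by 1.1 kcal/mol on the mean; 77% of these estimates lie within two kcal/mol. This reaction's calculated barrier is 19.1 kcal/mol. That lies over the upper end of the span of the card's middle eight tenths. The estimate missed by 4.6 kcal/mol, too low; that is larger than the card's mean error of 1.1 kcal/mol. At the saddle point, for O6-C8 the card's middle eight tenths run from 1.67 Å to 1.78 Å; the median of all, 1.75 Å, is the estimate; the calculated length, 1.81 Å, lies 0.06 Å from it; for O3-C8 the card's middle eight tenths run from 1.68 Å to 1.80 Å; the median of all, 1.76 Å, is the estimate; the calculated length, 1.78 Å, lies 0.02 Å from it. Judged by how far the bond changes have come, the transition state is central.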